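`CCC[NH2+:1][BH3-:6].C1CC1[N:5]=[CH2:7]`

H1-N5 and H6-C7 have to be made, H1-N1 and B6-H6 broken, in `CCC[NH2+:1][BH3-:6].C1CC1[N:5]=[CH2:7]>>CCC[NH:1][BH2:6].C1CC1[NH:5][CH3:7]`. The step drawn here, read from left to right, is a transfer of two hydrogens from an amine borane to an imine.

What does the amine borane bring? N1 bears a propyl group, H1 and one other hydrogen, and it is bonded to B6, which bears H6 and two other hydrogens. N1 is drawn with a positive formal charge and B6 with a negative one.

What does the imine bring? N5 bears a cyclopropyl group and is doubly bonded to C7, a methylene end with two hydrogens. Both atoms of that double bond are drawn uncharged.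

Where does each reacting hydrogen go? H1 passes from N1 to N5, H6 passes from B6 to C7, and C7-N5 drops to a single bond.

What is new on the right? N5 now bears the former H1 and is the nitrogen of a secondary amine, with C7 as its methyl group. N1 is left with one hydrogen and B6 with two, and both are drawn uncharged.

Gas phase, electronic energies, barriers from the separated molecules; the geometries come from B3LYP-D3(BJ)/def2-SVP. At B3LYP/def2-SVP this step's barrier is 14.2 kcal/mol, at B3LYP-D3(BJ)/def2-SVP 6.4 kcal/mol: a move by -7.8 kcal/mol. The moves of 122 steps computed alike in its class have the median -7.3 kcal/mol; eight of ten are found in the span from -8.3 kcal/mol to -5.9 kcal/mol: this step lies inside that span. Take what B3LYP/def2-SVP gives for the barrier of a next step computed alike, add the class's median, and the result estimates the B3LYP-D3(BJ)/def2-SVP barrier within an allowance of 1.4 kcal/mol: in the class itself that held for eight of ten or more of the steps. With nothing added this step's barrier at B3LYP/def2-SVP lies 7.8 kcal/mol from the one at B3LYP-D3(BJ)/def2-SVP; the class's median brings it to 6.9 kcal/mol, which is 0.5 kcal/mol off: within the allowance. This step is itself among the 122 steps counted. On the same geometries the more reliable ωB97M-V/def2-TZVP gives this step a barrier of 15.1 kcal/mol.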